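`Clc1ccc([CH:8]=[N+:3]=[N-:6])cc1.FC(F)(F)[C:1]#[CH:5]`

Begin with the ring of atoms in which the bonds change: at the saddle point, C8, N3, N6, C5 and C1 make up a ring of five reacting atoms. Written out, the step is `Clc1ccc([CH:8]=[N+:3]=[N-:6])cc1.FC(F)(F)[C:1]#[CH:5]>>FC(F)(F)[C:1]1=[CH:5][N:6]=[N:3][C@H:8]1c1ccc(Cl)cc1`. The step drawn here, read from left to right, is a 1,3-dipolar cycloaddition of a diazo compound to an alkyne.

What do you have on the left? The diazo compound carries a carbon, C8, that bears one hydrogen and a phenyl ring with chlorine at the para position. C8 is doubly bonded to N3, and N3 is doubly bonded to N6, the terminal nitrogen. N3 carries a formal plus charge and N6 a formal minus charge. The other molecule is a terminal alkyne: C1 and C5 share a triple bond, C1 bears the trifluoromethyl group, and C5 bears one hydrogen.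

Which bonds must form? You need two, and each joins one molecule to the other. C8-C1 forms between the diazo carbon and the alkyne carbon with the trifluoromethyl group. N6-C5 forms between the terminal nitrogen and the alkyne carbon with the hydrogen.

And the bonds already there? C8-N3 drops to a single bond. C1-C5 drops from a triple to a double bond. N3 and N6 are joined by a double bond as drawn on both sides, and their formal charges are gone in the product.

What do you get? The two new bonds close a neutral five-membered ring of C8, N3, N6, C5 and C1. C8 is now a stereocentre, drawn with one configuration, and carries its hydrogen and the chlorophenyl ring. The trifluoromethyl group stands on C1, next to C8, and the hydrogen stands on C5, next to N6.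

Both barriers count from the separated molecules, at B3LYP-D3(BJ)/def2-SVP, with geometries and harmonic frequencies of that level, as ideal gases at 298.15 K and 1 atm each; in this class two molecules meet at the saddle point. A Gibbs free energy of activation adds to the electronic barrier the changes in zero-point energy, thermal enthalpy and, times minus the temperature, entropy. In electronic energy 6.5 kcal/mol, in free energy 19.3 kcal/mol: this reaction's correction comes to +12.8 kcal/mol. The entropy term alone comes to +12.3 kcal/mol: at the saddle point two molecules move as one unit, and free motion has turned into vibration. 227 reactions of the class are counted: their median correction is +12.8 kcal/mol, and four of five run from +11.6 kcal/mol to +14.4 kcal/mol; here it lies inside that range. What to try on a further reaction of the class: add 12.8 kcal/mol, allow a margin of 1.6 kcal/mol; at least four cases in five stayed inside that. Here: 19.3 kcal/mol by the sum, 19.3 kcal/mol by the calculation: 0.0 kcal/mol apart, inside the margin.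

How often such an estimate holds was counted on some computed cases of the class; for further cases it may hold less often.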